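The ring in which the bonds change has six members, and the whole step as drawn carries its labels: `C[C:6]1=[C:4](c2cccc(F)c2)[CH2:5][O:1][S@@:7](=O)[CH2:9]1>>C[C:6]([C:4](c1cccc(F)c1)=[CH2:5])=[CH2:9].O=[S:7]=[O:1]`.

The step drawn here, read from left to right, is a retro-hetero-Diels-Alder loss of sulfur dioxide from a sultine to a diene.

What is the molecule on the left? It is the sultine `C[C:6]1=[C:4](c2cccc(F)c2)[CH2:5][O:1][S@@:7](=O)[CH2:9]1`, with a ring of four carbons, one oxygen and one sulfur. Round that ring, S7 is joined to O1, O1 to C5, C5 to C4, C4 to C6 by a double bond, C6 to C9, and C9 back to S7.

What stands on the right? There are two molecules: the diene `[CH2:9]=[C:6](C)[C:4](=[CH2:5])c1cccc(F)c1`, whose chain of four carbons runs C9, C6, C4, C5, and sulfur dioxide `O=[S:7]=[O:1]`, in which S7 carries O1 and a second oxygen.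

Which bonds are gone? Two bonds break, C9-S7 and C5-O1, and each of them joins the carbon chain to the sulfur unit.

Which bonds are new on the product side? As drawn, no pair of unbonded atoms becomes bonded. C9-C6 rises to a double bond, C4-C5 rises to a double bond and O1-S7 rises to a double bond, while C6-C4 drops to a single bond.

What sits at these atoms beyond the ring bonds? C6 bears a methyl group, and C4 bears a phenyl ring with fluorine meta to the point of attachment. C5 and C9 each carry two hydrogens and become the methylene ends of the diene. S7 bears the second oxygen and is drawn as a stereocentre in the sultine; sulfur dioxide has no such centre.

In this class one molecule becomes two; the geometries, the harmonic frequencies and the energies all come from one level, B3LYP-D3(BJ)/def2-SVP in the gas phase; both reaction energies are taken between the separate, relaxed molecules of the two sides, the reactant side's energy being taken off the product side's; free energies are for ideal gases at 298.15 K, each species at 1 atm.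

The electronic reaction energy of this step, 16.7 kcal/mol, becomes 1.4 kcal/mol in free energy: the correction amounts to -15.3 kcal/mol.

-13.0 kcal/mol is the entropy term by itself: splitting one molecule into two trades vibration for translation and rotation; the rest of the correction, -2.3 kcal/mol, is zero-point energy and thermal enthalpy.

Class aside, over 8,144 computed steps in which one molecule becomes two, none larger than 24 non-hydrogen atoms, the corrections centre on a median of -15.1 kcal/mol, with four in five between -17.1 kcal/mol and -13.3 kcal/mol; where no class is known, take 15.1 kcal/mol off the electronic reaction energy and keep a margin of 2.0 kcal/mol. The margin is too narrow for some kinds of splitting, though, which take off about 18 kcal/mol.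

For the 326 steps counted in this class alone the correction has a median of -16.3 kcal/mol and spans -17.0 kcal/mol to -15.7 kcal/mol in four cases of five; this step's own correction lies over that range.

On a further step of the class the estimate of the reaction energy in free energy is its electronic reaction energy less 16.3 kcal/mol, give or take 0.7 kcal/mol, that range's farthest reach from its median; both margins are on the correction between the two kinds of energy, neither on the level's own error.

The coarser rule, worked on this step, gives 1.6 kcal/mol where the calculation has 1.4 kcal/mol: 0.2 kcal/mol apart, inside the coarser rule's margin of 2.0 kcal/mol.

With the class's median instead, 16.7 kcal/mol less 16.3 kcal/mol makes 0.4 kcal/mol, 1.0 kcal/mol away from the computed 1.4 kcal/mol, outside the class's margin of 0.7 kcal/mol; the nearer estimate is the coarser one. A basis as small as def2-SVP describes oxidised sulfur poorly. With the geometries unchanged, a better level, ωB97M-V/def2-TZVP, gives this step an electronic reaction energy of +10.3 kcal/mol. In free energy that makes -5.0 kcal/mol, which is downhill, not uphill.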